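Two bonds have to be made in `O=[C:4]=[CH:2]Cl.CC[C:9](C)=[C:5]=O>>CC[C@:9]1(C)[C:4](=O)[C@H:2](Cl)[C:5]1=O`: C2-C5 and C4-C9. As drawn, from left to right, this step is a [2+2] cycloaddition of two ketenes to a cyclobutane-1,3-dione. One reactant, `O=[C:4]=[CH:2]Cl`, is chloroketene: C4 is its central carbon, double-bonded to oxygen and to C2, and C2 carries one hydrogen and one chlorine. The other reactant, `CC[C:9](C)=[C:5]=O`, is ethylmethylketene: C5 is its central carbon, double-bonded to oxygen and to C9, and C9 carries a methyl group and an ethyl group. The new bond C2-C5 joins the chlorine-bearing carbon of the one molecule to the central carbon of the other, and the new bond C4-C9 joins the central carbon of the one to the alkyl-bearing carbon of the other. C2-C4 drops to a single bond, and C9-C5 drops to a single bond. The product `CC[C@:9]1(C)[C:4](=O)[C@H:2](Cl)[C:5]1=O` contains a four-membered ring of carbon atoms in the sequence C2, C4, C9, C5. The carbonyl carbons C4 and C5 stand opposite each other in that ring, as do C2 and C9. As drawn, C2 and C9 are both stereocentres, with a configuration specified at each. All barriers rest on electronic energies from B3LYP-D3(BJ)/def2-SVP; a barrier is counted from the separated molecules; a solvent model enters by single points alone, on the geometries optimised in the gas phase. From the gas phase to a conductor-like polarizable continuum model of toluene this step's barrier goes from 16.8 kcal/mol to 15.1 kcal/mol, and the shift is -1.7 kcal/mol. Among the steps counted for the class, 51 in all, the median shift of the barrier is -2.5 kcal/mol; eight of ten lie between -3.5 kcal/mol and -1.7 kcal/mol; this step, itself counted, lies at the upper edge of that span. Turning to a further step of this class, to get the barrier in the conductor-like model of toluene, take 2.5 kcal/mol off the one in the gas phase, plus or minus 1.0 kcal/mol, the farthest that the span runs from its median; no error of a continuum model is in that margin, only the spread of the shift. Carried out on this step, the rule gives 16.8 kcal/mol less 2.5 kcal/mol, that is 14.3 kcal/mol; in the conductor-like model of toluene the calculation finds 15.1 kcal/mol; the gap, 0.8 kcal/mol, lies inside the margin; had nothing been taken off, 1.7 kcal/mol would lie between the two.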